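Look first at what sits on the reacting atoms in `Fc1cc(F)cc([C:7]([CH:1]=[C:10]=[O:4])=[O:9])c1.CO[C:8]#[CH:6]>>CO[c:8]1[o:9][c:7](-c2cc(F)cc(F)c2)[cH:1][c:10](=[O:4])[cH:6]1`. In the left-hand molecule C10 is the central carbon of a ketene, doubly bonded to O4 and to C1. C1 is joined to the ketone carbon C7, which bears O9 and a phenyl ring with two fluorines. In the alkyne, C8 carries the methoxy group, and C6 is the end that bears a hydrogen. As drawn, two bonds form, O9-C8 and C10-C6. The molecule on the right has a six-membered ring with one oxygen in it, and it keeps the methoxy group and the fluorinated ring.

As drawn, from left to right, this step is a [4+2] cycloaddition of an alpha-oxoketene with an alkyne to a 4H-pyran-4-one.

Now we can ask what the structures alone would lead one to expect, and we have a forecaster's reasoning to put on the board. The forecaster reasoned that C10 would be the electrophilic end of the four-atom unit running from O9 to C10. It reasoned that the ketone and the two fluorines would make that carbon still more electrophilic. The forecaster argued that the methoxy group on C8 would push electron density onto C6, and that C6 would be the nucleophilic end of the alkyne. C6 should attack C10 first. The O9-C8 bond should then close in a second phase. The forecaster pictured one transition state, with the path running in two stages. The forecaster judged the partners well matched and the product strongly stabilised, so it expected a low barrier and an early transition state.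

We leave the structures now and follow the path from the reactant end, so we fix our terms. Unless something else is named, an energy here is an electronic energy at B3LYP-D3(BJ)/def2-SVP in the gas phase, and a barrier is counted from the complex of the two partners. By bond order is meant the Wiberg bond order in the IAO basis, by charge the IAO charge.

We keep our eyes on C10-C6 and O9-C8. At 1% of the stretch of the path in which the bonds change the electronic energy at B3LYP-D3(BJ)/def2-SVP in the gas phase is 7.8 kcal/mol above the complex of the two partners, with O9-C8 at 2.72 Å (bond order 0.01), C10-C6 at 2.48 Å (0.11).

Where does the transition state lie? The transition state lies at 16% of the stretch of the path in which the bonds change. In the calculation, the climb to that saddle point comes out as a 9.1 kcal/mol barrier in electronic energy above the complex of the two partners at B3LYP-D3(BJ)/def2-SVP in the gas phase. Beside it the calculation sets a 13.6 kcal/mol barrier in electronic energy above the complex of the two partners at ωB97M-V/def2-TZVP//B3LYP-D3(BJ)/def2-SVP in the gas phase. On the height, the blind forecast of 11.0 kcal/mol for the barrier in electronic energy above the complex of the two partners at B3LYP-D3(BJ)/def2-SVP in the gas phase lies 1.9 kcal/mol over the calculated value and counts as a hit.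

Which bond has come the further way at that saddle point? At the transition state, C10-C6 is further along than O9-C8. The blind forecast that the transition state would be early holds: judged by how far the bond changes have come, the transition state is early.

Do C10-C6 and O9-C8 change together or one after the other? The forecast that C10-C6 would change before O9-C8 along the path holds: along the path C10-C6 changes before O9-C8. C10-C6 is half changed at 31% of the stretch of the path in which the bonds change, and O9-C8 is half changed at 73% of that stretch. As to the shape of the path, the blind forecast that the path would run in two stages does not hold: the path has a single stage.

For the two new bonds, O9-C8 and C10-C6, we take one more point. At 97% of the stretch of the path in which the bonds change the electronic energy at B3LYP-D3(BJ)/def2-SVP in the gas phase is 43.0 kcal/mol below the complex of the two partners, with O9-C8 at 1.50 Å (bond order 0.94), C10-C6 at 1.47 Å (1.06). The point at 97% of that stretch is not the path's end: its energy stands 24.9 kcal/mol above the minimum at the product end of the path. The calculation gives a reaction energy of -67.9 kcal/mol in electronic energy between the minima at the two ends of the path at B3LYP-D3(BJ)/def2-SVP in the gas phase.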